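`C[N+:6](=[CH2:4])[CH-:10]/[CH:5]=[C:8](/c1ccccc1Cl)[CH3:2]`

H2-C4 has to be made and H2-C2 has to be broken in this reaction: `C[N+:6](=[CH2:4])[CH-:10]/[CH:5]=[C:8](/c1ccccc1Cl)[CH3:2]>>C[N:6]([CH3:4])/[CH:10]=[CH:5]\[C:8](c1ccccc1Cl)=[CH2:2]`. The step drawn here, read from left to right, is a [1,6] shift of hydrogen from a methyl group, cis to the dipole on the far carbon of the vinyl group, to the methylene end of a vinyl azomethine ylide, giving an N-methyl-1-aminodiene.

On the left stands the ylide, `[CH2:4]=[N+:6](C)[CH-:10]/[CH:5]=[C:8](\[CH3:2])c1ccccc1Cl`. Its N6 carries the formal plus charge and three carbons: an unlabelled methyl group, C4 as a methylene end joined by a double bond, and C10, which carries the formal minus charge. C10 has one hydrogen and is bonded to C5, and C5 is joined by a double bond to C8. C8 also holds the methyl carbon C2, which carries H2, and a phenyl ring with chlorine on the ring carbon next to the point of attachment. On the right stands the aminodiene, `[CH2:2]=[C:8](/[CH:5]=[CH:10]\[N:6](C)[CH3:4])c1ccccc1Cl`, with no formal charge on any atom. C4 now carries three hydrogens, the former H2 among them, and N6 is an amine nitrogen bearing two methyl groups and C10. C2 is a methylene end with two hydrogens. N6-C4 drops to a single bond. C8-C5 drops to a single bond. C5-C10 rises to a double bond, and C2-C8 rises to a double bond. Across C5-C10, N6 and C8 are drawn cis.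

Electronic energies in the gas phase are used throughout; by reaction energy is meant the difference between the reactant and the product, each at its lowest located minimum; both levels are run on one set of geometries, from B3LYP-D3(BJ)/def2-SVP. At B3LYP-D3(BJ)/def2-SVP this step's reaction energy is -18.9 kcal/mol; at ωB97M-V/def2-TZVP it is -23.9 kcal/mol, a shift of -5.0 kcal/mol. In this class, with 127 steps counted, shifts run from -5.7 kcal/mol to -3.3 kcal/mol in eight cases of ten, with a median of -4.5 kcal/mol; this step is among those counted and lies inside that span. Given a further step of the class, take 4.5 kcal/mol off the value at B3LYP-D3(BJ)/def2-SVP, and the result estimates that step's reaction energy at ωB97M-V/def2-TZVP; 1.2 kcal/mol is the margin, that span's farthest reach from its median; such a margin covers the move from one level to the other and says nothing of the error left at the second. On this step: -18.9 kcal/mol less 4.5 kcal/mol gives -23.4 kcal/mol, where ωB97M-V/def2-TZVP gives -23.9 kcal/mol, 0.5 kcal/mol away, inside the margin; taken over unchanged, the value at B3LYP-D3(BJ)/def2-SVP would lie 5.0 kcal/mol from the one at ωB97M-V/def2-TZVP.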